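Question: for the step `Fc1ccccc1[CH2:6][OH:4].C[N:3]=[CH2:5]>>Fc1ccccc1[CH:6]=[O:4].C[NH:3][CH3:5]`, which bonds change, where does the transition state lie, and how high is the barrier?

Answer: C6 carries the fluorinated benzene ring, whose fluorine stands on the ring carbon next to the point of attachment; C6 also bears H6 and the oxygen O4, and O4 bears H4. On the other partner, N3 carries a methyl group and is joined by a double bond to C5, a methylene end with no further substituent. Reading the two sides of the drawing, two bonds form, H6-C5 and H4-N3, and two break, H6-C6 and O4-H4. C5-N3 drops to a single bond, and C6-O4 rises to a double bond. As drawn, from left to right, this step is an uncatalysed transfer of two hydrogens from an alcohol to an imine.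

The forecaster reasoned that the step would be slow, with two neutral partners and nothing to catalyse it. It reasoned that the imine would be only weakly basic and that the cyclic arrangement of O4, H4, N3, C5, H6 and C6 would give poor orbital overlap. The forecaster judged that the methyl group on N3 would favour early motion of the proton. The forecaster thought H4 the most mobile hydrogen and N3 the softest acceptor. It expected H4-N3 to change before H6-C6, with the move of H6 from C6 to C5 carrying the bulk of the barrier. That lead of the proton should give a path in two distinguishable phases. The single transition state should then sit in the middle of the bond changes.

Now for the calculation. Energies are given in electronic energy at B3LYP-D3(BJ)/def2-SVP in the gas phase and a barrier is counted from the complex of the two partners, unless something else is named. The charges are IAO charges and the bond orders are of Wiberg's kind, in the IAO basis. The atoms to watch along the path are H4 and H6. At 26% of the stretch of the path in which the bonds change, the electronic energy at B3LYP-D3(BJ)/def2-SVP in the gas phase is 19.3 kcal/mol above the complex of the two partners, with H6-C5 at 1.74 Å (bond order 0.10), H4-N3 at 1.48 Å (0.21), H6-C6 at 1.12 Å (0.82), O4-H4 at 1.01 Å (0.66).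

Where does the transition state lie? The transition state is reached at 47% of the stretch of the path in which the bonds change. The blind forecast that the transition state would be central holds: at the transition state the four forming and breaking bonds stand, on average, at 48% of their change in bond order; under 40% counts as early and over 60% as late, so it is central; the per cent of the stretch measures something else, the place on the way.

Do the bonds change together or one after the other? The blind forecast that H4-N3 would change before H6-C6 along the path stays open: the calculation does not settle it. Next, the shape of the path. The forecast that the path would run in two stages does not hold: the path has a single stage.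

How high is the barrier? The calculation gives a 36.3 kcal/mol barrier above the complex of the two partners, in electronic energy at ωB97M-V/def2-TZVP//B3LYP-D3(BJ)/def2-SVP in the gas phase. Beside it stands a 28.8 kcal/mol barrier above the complex of the two partners, in electronic energy at B3LYP-D3(BJ)/def2-SVP in the gas phase. The blind forecast of 32.0 kcal/mol for the barrier in electronic energy above the complex of the two partners at B3LYP-D3(BJ)/def2-SVP in the gas phase turned out 3.2 kcal/mol too high.

The bonds to read again are H6-C6 and O4-H4. At 76% of the stretch of the path in which the bonds change, the electronic energy at B3LYP-D3(BJ)/def2-SVP in the gas phase is 12.0 kcal/mol above the complex of the two partners, with H6-C5 at 1.14 Å (bond order 0.80), H4-N3 at 1.02 Å (0.80), H6-C6 at 1.71 Å (0.13), O4-H4 at 1.62 Å (0.10). The point at 76% of that stretch is not the path's end: its energy stands 16.2 kcal/mol above the minimum at the product end of the path. The step has a reaction energy that comes to -4.2 kcal/mol between the minima at the two ends of the path, in electronic energy at B3LYP-D3(BJ)/def2-SVP in the gas phase.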